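Bonds to sort out in `FC(F)[CH2:7][OH:6].C[C:1](Cc1ccccn1)=[O:5]>>FC(F)[CH:7]=[O:6].C[C@@H:1](Cc1ccccn1)[OH:5]`: H7-C1 forms, H6-O5 forms, H7-C7 breaks, O6-H6 breaks. On top of those, C7-O6 rises to a double bond and C1-O5 drops to a single bond.

The step drawn here, read from left to right, is an uncatalysed transfer of two hydrogens from an alcohol to a carbonyl group.

Reading the drawing for my own sake: C7 carries the difluoromethyl group, O6 and H7, and ends up as the aldehyde carbon. C1 stands between a methyl group and the methylene that leads to the pyridine ring, and ends up as a carbon carrying the former H7 and the hydroxyl oxygen O5. Both moving hydrogens leave the alcohol and land on the ketone, one on carbon and one on oxygen.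

The saddle point and the minima on both sides were optimised at B3LYP-D3(BJ)/def2-SVP; each other level below is a single point on those geometries. What barrier does the saddle point carry at its own level? What do the other levels give for it? And how far does each one stand from the starting number?

Energies are given in electronic energy at B3LYP-D3(BJ)/def2-SVP in the gas phase and a barrier is counted from the separated molecules, unless something else is named. My starting number is a barrier that comes to 23.5 kcal/mol in electronic energy above the separated molecules at B3LYP-D3(BJ)/def2-SVP in the gas phase.

Swapping the basis set, the same saddle point carries a barrier that comes to 27.0 kcal/mol in electronic energy above the separated molecules at B3LYP-D3(BJ)/6-31G(d)//B3LYP-D3(BJ)/def2-SVP in the gas phase. A further basis set brings a barrier that comes to 29.7 kcal/mol in electronic energy above the separated molecules at B3LYP-D3(BJ)/def2-TZVP//B3LYP-D3(BJ)/def2-SVP in the gas phase. Changing the functional as well, the calculation arrives at a barrier that comes to 30.4 kcal/mol in electronic energy above the separated molecules at M06-2X/6-31G(d)//B3LYP-D3(BJ)/def2-SVP in the gas phase. The remaining level brings a barrier that comes to 27.0 kcal/mol in electronic energy above the separated molecules at PBE0-D3(BJ)/def2-TZVP//B3LYP-D3(BJ)/def2-SVP in the gas phase.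

Now the reaction energies, levels in the same order. The geometry's own level has a 7.9 kcal/mol reaction energy in electronic energy between the separate, relaxed molecules of the two sides at B3LYP-D3(BJ)/def2-SVP in the gas phase. Next comes an 8.5 kcal/mol reaction energy in electronic energy between the separate, relaxed molecules of the two sides at B3LYP-D3(BJ)/6-31G(d)//B3LYP-D3(BJ)/def2-SVP in the gas phase. The third entry is a 9.2 kcal/mol reaction energy in electronic energy between the separate, relaxed molecules of the two sides at B3LYP-D3(BJ)/def2-TZVP//B3LYP-D3(BJ)/def2-SVP in the gas phase. The fourth is an 8.8 kcal/mol reaction energy in electronic energy between the separate, relaxed molecules of the two sides at M06-2X/6-31G(d)//B3LYP-D3(BJ)/def2-SVP in the gas phase. The calculation closes the series with a 9.3 kcal/mol reaction energy in electronic energy between the separate, relaxed molecules of the two sides at PBE0-D3(BJ)/def2-TZVP//B3LYP-D3(BJ)/def2-SVP in the gas phase.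

Back to the barrier, to write down each shift against the starting number, again in the same order.

Set against B3LYP-D3(BJ)/def2-SVP, B3LYP-D3(BJ)/6-31G(d)//B3LYP-D3(BJ)/def2-SVP raises the barrier, counted from the separated molecules, by 3.5 kcal/mol; both barriers are in electronic energy in the gas phase.

For the next basis set, set against B3LYP-D3(BJ)/def2-SVP, B3LYP-D3(BJ)/def2-TZVP//B3LYP-D3(BJ)/def2-SVP raises the barrier, counted from the separated molecules, by 6.2 kcal/mol; both barriers are in electronic energy in the gas phase.

With the change of functional, set against B3LYP-D3(BJ)/def2-SVP, M06-2X/6-31G(d)//B3LYP-D3(BJ)/def2-SVP raises the barrier, counted from the separated molecules, by 6.9 kcal/mol; both barriers are in electronic energy in the gas phase.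

And for the remaining level, set against B3LYP-D3(BJ)/def2-SVP, PBE0-D3(BJ)/def2-TZVP//B3LYP-D3(BJ)/def2-SVP raises the barrier, counted from the separated molecules, by 3.5 kcal/mol; both barriers are in electronic energy in the gas phase.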